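`C[C@@:7]12CC[C@@H:3]([CH:4]=[N:1]1)[N:8]=[N:6]2>>C[C:7]1=[N:1][CH:4]=[CH:3]CC1.[N:8]#[N:6]`

`CC(=O)O[C@@H]1C[C@@:7]2(C)[N:1]=[CH:4][C@@H:3]1[N:8]=[N:6]2>>CC(=O)O[C@@H]1C[C:7](C)=[N:1][CH:4]=[CH:3]1.[N:8]#[N:6]`

Taken from left to right as drawn, each of the two reactions is a retro-Diels-Alder loss of dinitrogen from the bridged adduct of an azine and an alkene or allene.

Note to self, what stays the same in both members: the left-hand side is a bridged bicycle with bridgeheads C7 and C3, and C7 carries a methyl group. Three bridges join the bridgeheads: N6 and N8, doubly bonded to each other; N1 and C4, also doubly bonded to each other; and a saturated two-carbon bridge. The right-hand side is dinitrogen plus a six-membered ring made of C7, N1, C4, C3 and the two carbons of the saturated bridge. Two bonds break, C7-N6 and N8-C3. N6-N8 rises to a triple bond. C7-N1 rises to a double bond, and so does C3-C4. C4-N1 drops to a single bond.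

The one change: in the hydrogen member, both carbons of the saturated bridge are methylene groups. In the acetoxy member, the carbon bonded to C3 carries an acetoxy group in place of one hydrogen. On both sides of the reaction the group sits next to C3, on a carbon that is itself outside the bond changes, and a methylene lies between that carbon and C7.

Both reaction energies are defined alike: the difference between the separate, relaxed molecules of the two sides, with the left-hand side subtracted; structures are not part of the comparison: reactants and products are those optimised at B3LYP-D3(BJ)/def2-SVP for both levels; which member has the lower, that is the more negative, reaction energy is said only for differences above 1.0 kcal/mol; gas phase and electronic energy are common to the four reaction energies.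

Taken at B3LYP-D3(BJ)/def2-SVP, the reaction energy is -31.6 kcal/mol in the hydrogen member's case and -33.1 kcal/mol in the acetoxy member's: a difference of 1.5 kcal/mol, and the acetoxy member lies lower.

At B3LYP-D3(BJ)/def2-TZVP the reaction energy of the hydrogen member is -37.2 kcal/mol and that of the acetoxy member -39.3 kcal/mol: the acetoxy member is lower in reaction energy by 2.1 kcal/mol.

The difference, the acetoxy member's reaction energy less the hydrogen member's, is what a formal exchange would cost or give: the acetoxy member's reaction forwards together with the hydrogen member's backwards.

Putting B3LYP-D3(BJ)/def2-TZVP in place of B3LYP-D3(BJ)/def2-SVP shifts the hydrogen member's reaction energy by -5.6 kcal/mol and the acetoxy member's by -6.2 kcal/mol; the difference was -1.5 kcal/mol and becomes -2.1 kcal/mol: a change of 0.6 kcal/mol.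

For this class the count runs over 416 pairs, which draw on 385 reactions: a reaction energy shifts by 5.7 kcal/mol in the median, a difference by 0.2 kcal/mol (sizes only); eight in ten differences change by 0.5 kcal/mol at most; a lower member can be named at B3LYP-D3(BJ)/def2-SVP in 191 pairs: at B3LYP-D3(BJ)/def2-TZVP the same member is lower in 182, the other in none, and the call is too close in 9; the pairs counted for the class include this pair.

For one more pair from the class, the difference at B3LYP-D3(BJ)/def2-TZVP can be put equal to the one at B3LYP-D3(BJ)/def2-SVP, a rule that is off by 0.5 kcal/mol or less eight times out of ten; the ranking is kept in 182 of 191 ranked pairs; for a single reaction energy the median shift is 5.7 kcal/mol: at least twice a difference's 0.2 kcal/mol; what is measured is the change of level, not the error of either level.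

In this pair the difference changes by 0.6 kcal/mol, outside the rule's 0.5 kcal/mol; at B3LYP-D3(BJ)/def2-SVP as at B3LYP-D3(BJ)/def2-TZVP, the lower reaction energy belongs to the acetoxy member.

How often such an estimate holds was counted on some computed cases of the class; for further cases it may hold less often.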